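The forecaster thought about the two ends of this step before anything else. The two ends, as drawn: `CO/[CH:7]=[CH:5]\[CH2:9][O:2][C:1]#[N:6]>>CO[C@@H:7]([CH:5]=[CH2:9])[N:6]=[C:1]=[O:2]`. As drawn, from left to right, this step is a [3,3]-sigmatropic rearrangement of an allylic cyanate or thiocyanate to an isocyanate or isothiocyanate. On the left, a chain runs from the methoxy group through C7, C5 and C9 to O2, and O2 is bonded to C1, which carries N6 as a cyano group. C7 and C5 share the double bond there. On the right, N6 is bonded to C7, which keeps the methoxy group, and C5 shares its double bond with C9. The N6-C7 bond forms and the O2-C9 bond breaks.

The forecaster reasoned that the cumulated isocyanate would be far more stable than the cyanate. From that it expected the transition state to sit on the reactant side of the path. The new bond should still be long there, and the breaking bond should be stretched only in moderation. The forecaster thought next of the methoxy group on C7. It reasoned that the lone pair on that oxygen would stabilise positive character at C7. The forecaster argued that this should lower the barrier relative to the same shift without the methoxy group. It also expected a looser transition state, with both partial bonds somewhat longer than in a tight array. From all this it guessed one figure for the barrier and one for each of the two distances.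

What has to be known to test any of that? Three things: the distances at the saddle point, the amount of bonding those distances carry, and the energies.

Begin with the bond that must break. How long is O2-C9 at the start? The calculation has an O2-C9 distance of 1.50 Å at the reactant end of the path. At the saddle point, the optimised structure has an O2-C9 distance of 2.03 Å at the transition state. The forecast of 1.95 Å for O2-C9 turned out 0.08 Å too short, which counts as a hit.

The other distance needs the same two reference points. Where does N6-C7 finish? The path ends with an N6-C7 distance of 1.46 Å at the product end of the path. The saddle-point geometry carries an N6-C7 distance of 2.66 Å at the transition state. The forecast of 2.25 Å for N6-C7 turned out 0.41 Å too short.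

A distance alone leaves a question open: how much bonding is present across it? A second measure has to answer that, and its terms need stating: the bond orders are of Wiberg's kind, in the IAO basis and the charges are IAO charges, at B3LYP-D3(BJ)/def2-SVP. The saddle point has N6-C7 with a bond order of 0.10 at the transition state and O2-C9 with a bond order of 0.34. How far has each bond travelled on that measure? N6-C7 stands at 10% of its change in bond order, and O2-C9 stands at 58% of its change in bond order. On average the two forming and breaking bonds stand at 34% of their change in bond order. The blind forecast that the transition state would be early holds: the saddle point is early.

A sceptic still wants the two bonds compared directly. Which of them has moved further at the saddle point? At the transition state, O2-C9 is further along than N6-C7. Does the change come in one sweep or in parts? Along the path the bonds change in one stage. And the sequence along the path? Along the path O2-C9 changes before N6-C7.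

Other bonds change in the drawing as well. C1-O2 rises to a double bond, the triple bond N6-C1 becomes a double bond, C9-C5 rises to a double bond and C5-C7 drops to a single bond. What do these look like on the way? Around the cyanate atoms, the saddle point has C1-O2 with a bond order of 1.48 at the transition state and N6-C1 with a bond order of 2.44. In the carbon chain, it has C9-C5 with a bond order of 1.42 and C5-C7 with a bond order of 1.45.

Only the energies remain, and they need a stated convention. Unless the sentence names something else, read every energy as electronic energy at ωB97M-V/def2-TZVP on geometries from B3LYP-D3(BJ)/def2-SVP in the gas phase and every barrier as measured from the reactant at its lowest located minimum. What separates the two ends of the step? The calculation arrives at a reaction energy that comes to -24.7 kcal/mol in electronic energy between the reactant and the product, each at its lowest located minimum at ωB97M-V/def2-TZVP//B3LYP-D3(BJ)/def2-SVP in the gas phase. And how high is the pass between them? The path has a barrier of 12.4 kcal/mol in electronic energy above the reactant at its lowest located minimum at ωB97M-V/def2-TZVP//B3LYP-D3(BJ)/def2-SVP in the gas phase. The blind forecast of 19.0 kcal/mol for the barrier in electronic energy above the reactant at its lowest located minimum at ωB97M-V/def2-TZVP//B3LYP-D3(BJ)/def2-SVP in the gas phase turned out 6.6 kcal/mol too high.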